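`Clc1ccc([CH:9]=[N+:8]=[N-:7])cc1.COC(=O)C[C:3]#[CH:1]>>COC(=O)C[C:3]1=[CH:1][N:7]=[N:8][C@H:9]1c1ccc(Cl)cc1`

`[CH2:9]=[N+:8]=[N-:7].COC(=O)C[C:3]#[CH:1]>>COC(=O)C[C:3]1=[CH:1][N:7]=[N:8][CH2:9]1`

The two reactions shown share their class: either one, taken from left to right as drawn, is a 1,3-dipolar cycloaddition of a diazo compound to an alkyne.

The 4-chlorophenyl member and the hydrogen member share their alkyne partner: a terminal alkyne in which C1 carries a hydrogen and C3 carries a methylene group joined to a methyl ester. Each left-hand side holds this alkyne and a second molecule, a diazo compound with the chain C9-N8-N7, in which N8 bears a positive and N7 a negative formal charge. Each right-hand side holds one molecule, a ring of five atoms in the sequence C3, C1, N7, N8, C9. Two bonds are new on the right-hand side in both members: C9-C3 forms, joining the carbon end of the diazo chain to the inner alkyne carbon, and N7-C1 forms, joining the terminal nitrogen to the terminal alkyne carbon. No bond between two atoms is gone. C3-C1 drops to a double bond, and C9-N8 drops to a single bond; the two formal charges are gone from the ring. The one group that is changed sits on C9, an atom whose bonds change, on both sides of the reaction. In the 4-chlorophenyl member C9 carries a 4-chlorophenyl group and one hydrogen; in the hydrogen member a second hydrogen stands in the place of that group, and C9 is a methylene carbon of the ring.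

Reactants and products keep the structures optimised at B3LYP-D3(BJ)/def2-SVP, at whichever level their energy is computed; which member has the lower, that is the more negative, reaction energy is said only for differences above 1.0 kcal/mol; one definition serves both members: right-hand side less left-hand side, taken between the separate, relaxed molecules of the two sides; neither the kind of energy nor the medium changes: each number is an electronic reaction energy in the gas phase.

At M06-2X/def2-TZVP the reaction energy of the 4-chlorophenyl member is -50.4 kcal/mol and that of the hydrogen member -53.9 kcal/mol, so that the hydrogen member lies 3.5 kcal/mol lower.

Taken at ωB97M-V/def2-TZVP, the reaction energy is -56.5 kcal/mol in the 4-chlorophenyl member's case and -58.3 kcal/mol in the hydrogen member's: a difference of 1.8 kcal/mol, and the hydrogen member lies lower.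

The difference, the hydrogen member's reaction energy less the 4-chlorophenyl member's, is what a formal exchange would cost or give: the hydrogen member's reaction forwards together with the 4-chlorophenyl member's backwards.

The step from M06-2X/def2-TZVP to ωB97M-V/def2-TZVP changes the reaction energy of the 4-chlorophenyl member by -6.1 kcal/mol and that of the hydrogen member by -4.4 kcal/mol; with its sign, the difference is -3.5 kcal/mol before and -1.8 kcal/mol after the change, 1.7 kcal/mol apart.

For this class the count runs over 566 pairs, which draw on 491 reactions: the median shift of a reaction energy is 5.2 kcal/mol in size, the median change of a difference 0.4 kcal/mol; eight in ten differences change by 0.7 kcal/mol or less; ranking is possible at M06-2X/def2-TZVP for 446 pairs: at ωB97M-V/def2-TZVP the ranking comes out the same in 436, opposite in none, too close to call in 10; this pair was itself counted for the class.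

For a pair of the class that was not counted, the difference at ωB97M-V/def2-TZVP can be put equal to the one at M06-2X/def2-TZVP, a rule that is off by 0.7 kcal/mol or less eight times out of ten; in 436 of the 446 ranked pairs the lower member stays the same; for a single reaction energy the median shift is 5.2 kcal/mol: at least twice a difference's 0.4 kcal/mol; what is measured is the change of level, not the error of either level.

This pair's own difference changes by 1.7 kcal/mol between the two settings, outside the rule's 0.7 kcal/mol; and the hydrogen member keeps the lower reaction energy from M06-2X/def2-TZVP to ωB97M-V/def2-TZVP.

How often such an estimate holds was counted on some computed cases of the class; for further cases it may hold less often.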